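Notes to self on the fragmentation of `C=CN(C)CNO`, with labels `C=[CH:9][N:8](C)[CH2:2][NH:3]O`. Start with what sits where. N8 is the hub: it carries a methyl group, the vinyl carbon C9 and the methylene carbon C2. C9 is double-bonded to a terminal methylene group. C2 sits between two nitrogens, N8 on one side and N3 on the other. N3 carries one hydrogen and a hydroxyl group. The products are `[CH2:2]=[N:8]C` and `C=[CH:9][NH:3]O`, so the nitrogen with the hydroxyl group has to move from C2 over to C9. In terms of bonds: N3-C9 forms, N8-C9 breaks, C2-N3 breaks, and C2-N8 rises to a double bond. The reacting atoms C2, N3, C9 and N8 close a ring of four atoms at the transition state.

What would one say from the structures alone? The forecaster reasoned that the lone pair on N8 pushes toward C2 and loosens C2-N3 easily. It reasoned that C2-N3 should therefore stretch before anything happens at C9. The forecaster thought C9 a poor acceptor, so it expected N3-C9 to form late. From this it expected a single transition state on a path with two stages, a loosening at C2 and then a coupled switch of bonds at C9. The forecaster judged a four-centre shift with charge separation to be costly and expected a high barrier. It expected the transition state to sit around the middle of the path.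

Now the calculation. Conventions, so that I do not have to look them up again: barriers are counted from the minimum at the reactant end of the path; unless something else is named they are given in electronic energy, in the gas phase, at B3LYP-D3(BJ)/def2-SVP; bond orders are Wiberg bond orders in the IAO basis.

Where is the top of the path? In the calculation the transition state lies at 43% of the stretch of the path in which the bonds change. The climb to it comes out as a 74.3 kcal/mol barrier in electronic energy above the minimum at the reactant end of the path at B3LYP-D3(BJ)/def2-SVP in the gas phase. A single point on the same geometry gives a 72.3 kcal/mol barrier in electronic energy above the minimum at the reactant end of the path at ωB97M-V/def2-TZVP//B3LYP-D3(BJ)/def2-SVP in the gas phase. On the height, the blind forecast of 42.0 kcal/mol for the barrier in electronic energy above the minimum at the reactant end of the path at B3LYP-D3(BJ)/def2-SVP in the gas phase was 32.3 kcal/mol too low.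

Next, a look at the four-atom ring just past the top, asking which of the three bonds still has a bond order close to that of a single bond: at 49% of the stretch of the path in which the bonds change the electronic energy at B3LYP-D3(BJ)/def2-SVP in the gas phase is 73.8 kcal/mol above the minimum at the reactant end of the path, with N3-C9 at 1.51 Å (bond order 0.87), N8-C9 at 1.93 Å (0.43), C2-N3 at 1.56 Å (0.80). Regarding the location of the saddle point: the blind forecast that the transition state would be central holds: judged by how far the bond changes have come, the transition state is central.

Which bonds move when? The markers to keep in mind are that N3-C9 is half changed at 28% of the stretch of the path in which the bonds change and that C2-N3 is half changed at 69% of that stretch. For the two breaking bonds, along the path N8-C9 changes before C2-N3. As for the sequence, the blind forecast that C2-N3 would change before N3-C9 along the path does not hold: along the path C2-N3 lags behind N3-C9. The forecast that the path would run in two stages does not hold: along the path the bonds change in one stage.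

What remains is the product end, where the thing to check is how far apart the two fragments stand and what is left of the two old bonds: at 99% of the stretch of the path in which the bonds change the electronic energy at B3LYP-D3(BJ)/def2-SVP in the gas phase is 40.6 kcal/mol above the minimum at the reactant end of the path, with N3-C9 at 1.41 Å (bond order 1.06), N8-C9 at 2.60 Å (0.02), C2-N3 at 2.24 Å (0.10).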